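`Fc1ccccc1[C:8]#[N+:6][S-:9].C[C:5]#[C:7]CO>>C[c:5]1[s:9][n:6][c:8](-c2ccccc2F)[c:7]1CO`

`Fc1ccccc1[C:8]#[N+:6][S-:9].C[C:5]#[C:7]Br>>C[c:5]1[s:9][n:6][c:8](-c2ccccc2F)[c:7]1Br`

Each of the two reactions drawn here, read from left to right, is a 1,3-dipolar cycloaddition of a nitrile sulfide to an alkyne.

The hydroxymethyl member and the bromo member start from the same nitrile sulfide. In it, an ortho-fluorophenyl group stands on C8, C8 is triply bonded to N6, and S9 is bonded to N6; N6 carries the formal positive charge and S9 the formal negative charge. The partner in each member is an alkyne with the triple bond C7-C5 and a methyl group on C5.

Two bonds form in each member: C8-C7 joins the carbon end of the nitrile sulfide to one alkyne carbon, and S9-C5 joins its sulfur end to the other. The drawing shows no bond breaking. C8-N6 and C7-C5 both remain as ring bonds in the product, where neither is drawn as a triple bond.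

The one group that is changed stands on C7. The hydroxymethyl member has a hydroxymethyl group there, bonded through its methylene carbon, and the bromo member has a bromine atom. C7 gains the new bond to C8, so the changed group sits directly on a reacting atom.

Each product holds a five-membered isothiazole ring of one sulfur, one nitrogen and three carbons. On this ring, C8 carries the ortho-fluorophenyl group, C5 carries the methyl group, and C7 carries the hydroxymethyl group or the bromine atom.

A gap is called only where it is larger than 1.0 kcal/mol; the level and the medium stay the same throughout: B3LYP-D3(BJ)/def2-SVP, in the gas phase; both members' barriers are counted from the separated molecules; both kinds of energy rest on the geometries computed at B3LYP-D3(BJ)/def2-SVP, and the harmonic frequencies are computed there too; a free energy here means 298.15 K and an ideal gas at 1 atm for every molecule; from two separated molecules a barrier in free energy also counts the free motion that is lost when the two move as one at the saddle point, which the electronic energy leaves out.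

The hydroxymethyl member comes to a barrier of 8.2 kcal/mol in electronic energy, the bromo member to one of 8.8 kcal/mol; with 0.6 kcal/mol between the two, the barriers are too close to call.

In free energy one finds a barrier of 22.9 kcal/mol for the hydroxymethyl member and of 20.6 kcal/mol for the bromo member; the bromo member's is the lower by 2.3 kcal/mol.

Between electronic energy and free energy the two barriers move by +14.7 kcal/mol (the hydroxymethyl member) and +11.8 kcal/mol (the bromo member); the gap between the two, counted as the bromo member's barrier less the hydroxymethyl member's, changes from +0.6 kcal/mol to -2.3 kcal/mol, by 2.9 kcal/mol.

Among 312 counted pairs that 247 reactions of the class form, the sizes of the moves have these medians: 11.5 kcal/mol for a barrier, 0.4 kcal/mol for a gap; for eight of ten gaps the move is 1.0 kcal/mol or less; 99 of the pairs have a gap that is called in electronic energy: in free energy the order is kept in 73 of these, turned round in none and too close to call in 26; the count takes in this pair too.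

If a further pair of this class is in question, what the gap is in electronic energy serves as the estimate in free energy, and eight of ten stay within 1.0 kcal/mol of that; the barriers themselves move at least twice as far: 11.5 kcal/mol in the median against 0.4 kcal/mol; how true the harmonic treatment is lies outside these numbers.

Worked on this pair: a move of 2.9 kcal/mol, beyond the allowance of 1.0 kcal/mol; in electronic energy the two are too close to call; in free energy the bromo member has the lower barrier.

How often such an estimate holds was counted on some computed cases of the class; for further cases it may hold less often.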